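Start with the groups that sit on or next to the reacting atoms, as drawn in `CC[N+:4](=[CH2:9])[O-:2].O=C(C(F)(F)F)[CH:8]=[CH2:5]>>CC[N:4]1[CH2:9][C@H:8](C(=O)C(F)(F)F)[CH2:5][O:2]1`. As drawn, from left to right, this step is a 1,3-dipolar cycloaddition of a nitrone to an alkene.

What do you see on the nitrone, `CC[N+:4](=[CH2:9])[O-:2]`? N4 carries an ethyl group and a formal positive charge. O2 is bonded to N4 and carries the formal negative charge. C9 is a methylene end, joined to N4 by a double bond. So the reacting atoms of this molecule form a chain of three, C9, N4 and O2, with the ethyl group on the middle atom.

And the partner, `O=C(C(F)(F)F)[CH:8]=[CH2:5]`? Its double bond runs between C8 and C5. C5 is a methylene end with two hydrogens. C8 carries one hydrogen and a carbonyl group, so the carbonyl carbon stands directly on a reacting atom. That carbonyl carbon carries the trifluoromethyl group in turn.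

Which atom meets which? Read the labels across the arrow: C9-C8 forms, and O2-C5 forms. That makes two new bonds, one at each methylene-bearing end of the nitrone chain and the alkene. What becomes of the double bonds? C9-N4 drops to a single bond, and C8-C5 drops to a single bond. The carbonyl group and the ethyl group stay as drawn.

What is new in `CC[N:4]1[CH2:9][C@H:8](C(=O)C(F)(F)F)[CH2:5][O:2]1`? It has a five-membered ring of N4, C9, C8, C5 and O2. N4 is now neutral and bears the ethyl group, and O2 is neutral too, bonded to N4 and C5. C8, now a stereocentre as drawn, bears its hydrogen and the carbonyl group.

Electronic energies in the gas phase, barriers from the complex of the two partners; both levels on geometries from B3LYP-D3(BJ)/def2-SVP. This step's numbers are for its exo transition state, which lies above the endo one. The two molecules first bind to a complex that lies 8.4 kcal/mol below them at B3LYP-D3(BJ)/def2-SVP; the saddle point lies above that complex and 0.8 kcal/mol below the separated molecules: hence the barriers here count from the complex. The depth of the complex is no sharp number here: in a double-zeta basis close partners borrow each other's basis functions, and that lowers both the complex and the transition state by a few kcal/mol against the separated molecules. Between B3LYP-D3(BJ)/def2-SVP and ωB97M-V/def2-TZVP this step's barrier moves by +1.0 kcal/mol: from 7.6 kcal/mol to 8.6 kcal/mol. That move has a median of +2.8 kcal/mol in its class (386 steps computed alike) and runs from +1.4 kcal/mol to +4.1 kcal/mol in eight of ten: this step lies under the lower end of that span. A next step of this class computed alike: its barrier at B3LYP-D3(BJ)/def2-SVP plus the class's median, give or take 1.4 kcal/mol, is what to expect at ωB97M-V/def2-TZVP: it held in eight of ten or more of these steps. On this step itself 7.6 kcal/mol with the median added gives 10.4 kcal/mol, 1.8 kcal/mol from the 8.6 kcal/mol at ωB97M-V/def2-TZVP: outside that allowance; taken as it is, the barrier at B3LYP-D3(BJ)/def2-SVP misses that at ωB97M-V/def2-TZVP by 1.0 kcal/mol; this step is one of the 386 steps counted.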